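Two bonds have to be made in `C1CC1[N+:1](=[CH2:3])[O-:9].C[C:5]#[C:2]c1cccc(Cl)c1>>C[C:5]1=[C:2](c2cccc(Cl)c2)[CH2:3][N:1](C2CC2)[O:9]1`: C3-C2 and O9-C5. And which bonds have to be broken? None disappears altogether. C3-N1 drops to a single bond, and C2-C5, drawn triple on the left, is drawn double on the right.

Where do these atoms sit? C3 is the methylene end of the left-hand molecule, joined to N1, and N1 carries the cyclopropyl group and O9. On the other partner, C2 holds the chlorophenyl ring and C5 holds the methyl group. Close both new bonds and you reach a product ring of five atoms: O9, N1, C3, C2 and C5. The step drawn here, read from left to right, is a 1,3-dipolar cycloaddition of a nitrone to an alkyne. At the saddle point, the reacting atoms form a ring of five atoms.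

Where was that saddle point found? It was optimised, with the minima on both sides, at B3LYP-D3(BJ)/def2-SVP in the gas phase, and every other level here is a single point on those geometries. Two questions are open for you. How high is the barrier, and how far does that number differ from level to level? What follows is electronic energy at B3LYP-D3(BJ)/def2-SVP in the gas phase, with each barrier counted from the separated molecules, wherever nothing else is named.

Take the shifts before the barriers. What does the dispersion term do on the def2-SVP basis set? At B3LYP-D3(BJ)/def2-SVP, in electronic energy, the D3(BJ) dispersion term lowers the barrier, counted from the separated molecules, by 8.5 kcal/mol. And B3LYP/6-31G(d)? With B3LYP-D3(BJ)/def2-SVP as the reference, B3LYP/6-31G(d)//B3LYP-D3(BJ)/def2-SVP gives a barrier, counted from the separated molecules, that is 7.7 kcal/mol higher, in electronic energy in the gas phase. And M06-2X/6-31G(d)? With B3LYP-D3(BJ)/def2-SVP as the reference, M06-2X/6-31G(d)//B3LYP-D3(BJ)/def2-SVP gives a barrier, counted from the separated molecules, that is 2.0 kcal/mol higher, in electronic energy in the gas phase.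

Now the barriers themselves, in the same order. Your reference is a 9.8 kcal/mol barrier at B3LYP-D3(BJ)/def2-SVP in the gas phase, in electronic energy, above the separated molecules. The first single point gives an 18.3 kcal/mol barrier at B3LYP/def2-SVP//B3LYP-D3(BJ)/def2-SVP in the gas phase, in electronic energy, above the separated molecules. The second gives a 17.5 kcal/mol barrier at B3LYP/6-31G(d)//B3LYP-D3(BJ)/def2-SVP in the gas phase, in electronic energy, above the separated molecules. The third gives an 11.8 kcal/mol barrier at M06-2X/6-31G(d)//B3LYP-D3(BJ)/def2-SVP in the gas phase, in electronic energy, above the separated molecules.

What about the two ends of the step? Keep the same order once more. You begin from a -49.9 kcal/mol reaction energy at B3LYP-D3(BJ)/def2-SVP in the gas phase, in electronic energy, between the separate, relaxed molecules of the two sides. Next comes a -41.8 kcal/mol reaction energy at B3LYP/def2-SVP//B3LYP-D3(BJ)/def2-SVP in the gas phase, in electronic energy, between the separate, relaxed molecules of the two sides. Then you have a -43.7 kcal/mol reaction energy at B3LYP/6-31G(d)//B3LYP-D3(BJ)/def2-SVP in the gas phase, in electronic energy, between the separate, relaxed molecules of the two sides. The list closes with a -55.3 kcal/mol reaction energy at M06-2X/6-31G(d)//B3LYP-D3(BJ)/def2-SVP in the gas phase, in electronic energy, between the separate, relaxed molecules of the two sides. Outside that comparison, ωB97M-V/def2-TZVP, which benchmarks usually find more accurate, gives this step a barrier of 13.8 kcal/mol and a reaction energy of -51.5 kcal/mol on the same geometries.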